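`O=[C:4]1[CH2:9][C:1](Cl)=[C:5](Cl)[CH2:2][O:7]1>>O=[C:4]=[O:7].Cl[C:1](=[CH2:9])[C:5](Cl)=[CH2:2]`

`O=[C:4]1[CH2:9][C:1](c2cccc(Cl)c2)=[C:5](Cl)[CH2:2][O:7]1>>O=[C:4]=[O:7].Clc1cccc([C:1](=[CH2:9])[C:5](Cl)=[CH2:2])c1`

The two reactions shown share their class: either one, taken from left to right as drawn, is a retro-hetero-Diels-Alder loss of carbon dioxide from a 3,6-dihydro-2-pyranone to a diene.

Same in both reactions: the left-hand side is one molecule, a six-membered ring holding a carbonyl carbon, a ring oxygen and a ring double bond, and the right-hand side is two molecules, carbon dioxide and an open-chain diene. Both members carry a chlorine on C5. The labels run the same way in both: round the ring from the carbonyl carbon C4 come C9, C1, C5, C2 and O7, and O7 is joined back to C4.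

Two bonds break: C9-C4 breaks, and C2-O7 breaks. Carbon dioxide is made of C4, O7 and the carbonyl oxygen. The diene chain is C9, C1, C5, C2, with C9 and C2 as its methylene ends. On the right-hand side C9-C1 rises to a double bond, C5-C2 rises to a double bond and O7-C4 rises to a double bond, while C1-C5 drops to a single bond.

The one group that is changed sits on C1: the chloro member has a chlorine there, the 3-chlorophenyl member a 3-chlorophenyl group, attached through a phenyl carbon. On the left-hand side C1 is a ring carbon of the double bond and a neighbour of C9, one end of the broken C9-C4 bond. On the right-hand side the group stands on the same atom, now an inner carbon of the diene. On either side, then, the group sits directly on an atom whose bonds change. The chlorine of the 3-chlorophenyl group lies further off, on the phenyl ring, meta to the attachment to C1.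

Reactants and products keep the structures optimised at B3LYP-D3(BJ)/def2-SVP, at whichever level their energy is computed; gas phase and electronic energy are common to the four reaction energies; a reaction energy is, for both members, the difference between the separate, relaxed molecules of the two sides, left-hand side subtracted from right-hand side; lower means more negative or less positive, and a lower member is named only where the two differ by more than 1.0 kcal/mol.

The chloro member's reaction energy at B3LYP/def2-SVP amounts to -2.5 kcal/mol, the 3-chlorophenyl member's to -1.2 kcal/mol: the chloro member is lower in reaction energy by 1.3 kcal/mol.

Taken at B3LYP-D3(BJ)/def2-SVP, the reaction energy is 1.4 kcal/mol in the chloro member's case and 3.0 kcal/mol in the 3-chlorophenyl member's; the chloro member's reaction energy is the lower of the two, by 1.6 kcal/mol.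

Subtracting the chloro member's reaction energy from the 3-chlorophenyl member's gives the energy of a formal exchange: the 3-chlorophenyl member's reaction forwards, the chloro member's backwards.

From B3LYP/def2-SVP to B3LYP-D3(BJ)/def2-SVP, +3.9 kcal/mol is the shift of the chloro member's reaction energy and +4.2 kcal/mol that of the 3-chlorophenyl member's; the difference between the two changes by 0.3 kcal/mol, from +1.3 kcal/mol to +1.6 kcal/mol.

Within the class (388 counted pairs from 307 reactions), 0.4 kcal/mol is the median size of a difference's change, 4.5 kcal/mol that of a reaction energy's shift; in eight pairs out of ten the change is 0.9 kcal/mol or less; of 277 pairs with a lower member at B3LYP/def2-SVP, that member is still the lower at B3LYP-D3(BJ)/def2-SVP in 259, the other one in none, and the call is too close in 18; this pair is one of the pairs counted for the class.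

Looking ahead to the next pair of this class, the difference at B3LYP-D3(BJ)/def2-SVP can be put equal to the one at B3LYP/def2-SVP, a rule that is off by 0.9 kcal/mol or less eight times out of ten; the lower member stays the lower in 259 of 277 pairs that can be ranked; one reaction energy alone shifts by 4.5 kcal/mol in the median, at least double the 0.4 kcal/mol of a difference; whether either level is right in itself, these counts do not say.

Held against that rule, this pair's difference changes by 0.3 kcal/mol, within the rule's 0.9 kcal/mol; the chloro member stays the lower member, at B3LYP/def2-SVP and at B3LYP-D3(BJ)/def2-SVP.

How often such an estimate holds was counted on some computed cases of the class; for further cases it may hold less often.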